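`CC(C)(C)[C@@H:4]1[O:2][C:8](=O)[C:5]1(C)C`

The bonds to account for are C5-C8 and C4-O2 in the reaction as drawn: `CC(C)(C)[C@@H:4]1[O:2][C:8](=O)[C:5]1(C)C>>CC(C)(C)[CH:4]=[C:5](C)C.O=[C:8]=[O:2]`. As drawn, from left to right, this step is a loss of carbon dioxide from a beta-lactone ([2+2] cycloreversion to an alkene). The reactant `CC(C)(C)[C@@H:4]1[O:2][C:8](=O)[C:5]1(C)C` holds a four-membered ring of one oxygen and three carbons. C4 carries a tert-butyl group and one hydrogen, is the one stereocentre drawn, and is bonded to the ring oxygen O2 and to C5. C5 carries two methyl groups and is bonded to the carbonyl carbon C8. C8 completes the ring through O2 and bears the second oxygen, the unlabelled carbonyl oxygen outside the ring. Two separate molecules stand on the product side. The alkene is `CC(C)(C)[CH:4]=[C:5](C)C`, and C4 is a stereocentre in the reactant alone. Carbon dioxide `O=[C:8]=[O:2]` has C8 between O2 and the unlabelled oxygen. C5-C8 breaks and C4-O2 breaks. No bond joins two atoms that were apart in the reactant. C5-C4 rises to a double bond, and O2-C8 rises to a double bond. The comparison is of electronic energies in the gas phase; the geometries come from B3LYP-D3(BJ)/def2-SVP and stay the same at both levels; a reaction energy is the difference between the separate, relaxed molecules of the two sides. This step's reaction energy reads -6.9 kcal/mol at B3LYP-D3(BJ)/def2-SVP and -6.1 kcal/mol at ωB97M-V/def2-TZVP: the reaction energy shifts by +0.8 kcal/mol. In this class, with 172 steps counted, the shift has a median of +1.2 kcal/mol, eight of ten from +0.3 kcal/mol to +1.7 kcal/mol; this step is among those counted and lies inside that span. As to a further step of the class, the class's rule gives its reaction energy at ωB97M-V/def2-TZVP as the one at B3LYP-D3(BJ)/def2-SVP plus 1.2 kcal/mol, allowing 0.9 kcal/mol, that span's farthest reach from its median; the margin is on the shift between the two levels alone, not on how accurate either level is. This step by the rule: -6.9 kcal/mol plus 1.2 kcal/mol comes to -5.7 kcal/mol; the value computed at ωB97M-V/def2-TZVP is -6.1 kcal/mol; 0.4 kcal/mol apart, inside the margin.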